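In `[N-:2]=[N+:6]=[O:1].COCC[C:8]#[CH:5]>>COCC[c:8]1[o:1][n:6][n:2][cH:5]1`, a hydrogen sits on C5 and a chain of two methylene groups ending in a methoxy group sits on C8, the two carbons of the alkyne triple bond. The step drawn here, read from left to right, is a 1,3-dipolar cycloaddition of nitrous oxide to an alkyne. The other molecule, nitrous oxide, is a chain of three atoms, N2, N6 and O1, with no substituent; as drawn, N2 carries the negative formal charge and the central N6 the positive one. Two bonds form between the ends of the two molecules: O1-C8 at the substituted carbon and N2-C5 at the carbon bearing hydrogen. At the saddle point the reacting atoms form a ring of five atoms. In the product, O1, N6, N2, C5 and C8 make up a new ring, C8-C5 is a ring bond, C8 bears O1 and the chain, and C5 bears N2 and its hydrogen.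

In this class two molecules meet at the saddle point; its barriers here are measured from the separated molecules, at B3LYP-D3(BJ)/def2-SVP, gas phase, on that level's own geometries and harmonic frequencies. The energy that vibrations keep at absolute zero, the zero-point energy, differs between starting point and saddle point: that difference is added to the electronic barrier. +0.6 kcal/mol: that is the correction of this step, whose barrier is 22.9 kcal/mol in electronic energy and 23.5 kcal/mol with zero-point energy. Four in five corrections among 119 counted steps of this class fall between +0.5 kcal/mol and +0.7 kcal/mol; the median is +0.6 kcal/mol; the step told here lies inside that range. The electronic barrier of a further step, raised by 0.6 kcal/mol, estimates the barrier with zero-point energy; the margin, 0.1 kcal/mol, was enough for at least four in five counted steps. For this step the sum is 23.5 kcal/mol, the computed barrier 23.5 kcal/mol: a gap of 0.0 kcal/mol, inside the margin.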